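As drawn, the reactant `O[c:8]1[c:2](O)[c:7](O)[nH][c:9]1O` is a five-membered ring of four carbons and one nitrogen, and every carbon bears a hydroxy group. C7 and C9 are the two carbons joined to the ring nitrogen, which carries a hydrogen; C2 and C8 make up the side of the ring opposite the nitrogen. In the product `O[C:8]1=[C:2](O)[C:7]2(O)N[C:9]12O` a new bond C9-C7 forms across the ring. C7, C9 and the nitrogen then make a three-membered ring, and C7, C2, C8 and C9 make a four-membered ring that shares the new bond with it. The remaining double bond is drawn between C8 and C2. No atom leaves and none is transferred, and each hydroxy group stays on its carbon.

From these structures the forecaster reasoned that the closure would be costly on two counts. It reasoned that the cyclic conjugation of the starting ring would be given up entirely, and that the two small fused rings of the product would add a further penalty. The forecaster thought that the hydroxy groups would trim this cost and could not remove it. A barrier above those of ordinary bond-forming steps was therefore expected. The forecaster argued that the product should lie high above the reactant, so that the transition state should come late. It also expected a single stage, with no intermediate on the way.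

Following the path calls for two conventions. On energies, the level is B3LYP-D3(BJ)/def2-SVP in the gas phase and the energies are given in electronic energy, unless something else is named; a barrier is counted from the minimum at the reactant end of the path. On the bonds, by bond order is meant the Wiberg bond order in the IAO basis, by charge the IAO charge.

The place to look is the gap between C7 and C9 across the ring. In the calculation, at 50% of the stretch of the path in which the bonds change the electronic energy at B3LYP-D3(BJ)/def2-SVP in the gas phase is 80.9 kcal/mol above the minimum at the reactant end of the path, with C9-C7 at 1.91 Å (bond order 0.50). Where does the top of the path lie? The computed profile answers with the transition state lies at 55% of the stretch of the path in which the bonds change. The climb comes out as a barrier of 81.0 kcal/mol in electronic energy above the minimum at the reactant end of the path at B3LYP-D3(BJ)/def2-SVP in the gas phase. A single-point energy on the same geometries yields a barrier of 77.1 kcal/mol in electronic energy above the minimum at the reactant end of the path at ωB97M-V/def2-TZVP//B3LYP-D3(BJ)/def2-SVP in the gas phase. On the height of the climb, the blind forecast of 65.0 kcal/mol for the barrier in electronic energy above the minimum at the reactant end of the path at B3LYP-D3(BJ)/def2-SVP in the gas phase came out 16.0 kcal/mol too low. The blind forecast that the transition state would be late does not hold: judged by how far the bond changes have come, the transition state is central.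

Beyond the top, the same carbon pair remains the thing to watch, along with the energy that goes with it. Toward the product end, at 76% of the stretch of the path in which the bonds change the electronic energy at B3LYP-D3(BJ)/def2-SVP in the gas phase is 77.7 kcal/mol above the minimum at the reactant end of the path, with C9-C7 at 1.65 Å (bond order 0.72). As to the form of the profile, the blind forecast that the path would run in one stage holds: the path runs in one stage.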